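I start where the forecaster started. It saw the structures, the changing bonds, the level, the medium and the question. Every computed number stayed hidden. This is the step: `[CH3:9][OH:3].CC(C)(c1ccco1)[CH:4]=[O:8]>>[CH2:9]=[O:3].CC(C)(c1ccco1)[CH2:4][OH:8]`. As drawn, from left to right, this step is an uncatalysed transfer of two hydrogens from an alcohol to a carbonyl group. Partner A is `[CH3:9][OH:3]`, which bears O3, H3, H9 and C9, and partner B is `CC(C)([CH:4]=[O:8])c1ccco1`, which bears C4 and O8.

I read the drawing atom by atom. C9 carries H9 and O3. O3 carries H3. In partner B, C4 is the aldehyde carbon, and it is double-bonded to O8. C4 is joined to a carbon that bears two methyl groups and a furan ring. Two bonds form: H9-C4 and H3-O8. Two bonds break: H9-C9 and O3-H3. C9-O3 rises to a double bond. C4-O8 drops to a single bond. I commit to that reading and move on.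

Now the forecast, in order. The forecaster reasoned that nothing in the structures would lower the barrier much. It argued that a bare cyclic transfer of this kind would be costly. The forecaster assumed that the organic fragments alone would have to carry the charge separation, with no metal or acid present. The forecaster judged that the saturated carbon would insulate the furan ring from the carbonyl. It reasoned that the products would lie somewhat above the reactants. The forecaster inferred its barrier from these points.

The lengths came next in its thinking. The forecaster thought that the transfer between the two oxygens would be the easier part. It pictured H3 close to midway between O3 and O8. The transfer between the two carbons should be the harder part, with a longer forming bond to C4. The forecaster concluded that the transition state would be central.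

Now the computed path, and I take the questions one at a time. The path runs in one stage.

I begin with H9, the hydrogen moving between carbons. The reactant has H9-C9 measuring 1.11 Å at the reactant end of the path. I move to the saddle point and find H9-C9 measuring 1.35 Å at the transition state. On the far side of H9 the calculation has H9-C4 measuring 1.33 Å. The forecast of 1.40 Å for H9-C4 is 0.07 Å longer than the calculated value and counts as a hit. The path ends with H9-C4 measuring 1.11 Å at the product end of the path.

Then H3, the hydrogen moving between oxygens. The reactant holds O3-H3 measuring 0.97 Å at the reactant end of the path. The optimised saddle point has O3-H3 measuring 1.20 Å at the transition state. Toward the carbonyl oxygen I read H3-O8 measuring 1.18 Å. The forecast of 1.25 Å for H3-O8 is 0.07 Å longer than the calculated value and counts as a hit. The path closes with H3-O8 measuring 0.97 Å at the product end of the path.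

How far has each bond come at the saddle point? I need a measure for that. Bond orders are Wiberg bond orders in the IAO basis and charges are IAO charges, at B3LYP-D3(BJ)/def2-SVP. I check the forming pair: the bond order of H9-C4 at the transition state, 0.47, and that of H3-O8, 0.45, are about the same. I check the breaking pair: the bond order of H9-C9 at the transition state, 0.46, and that of O3-H3, 0.42, are about the same. The two carbon-oxygen bonds stand at a C9-O3 bond order of 1.35 at the transition state and a C4-O8 bond order of 1.31. The four forming and breaking bonds have made 51% of their change in bond order on average. At the transition state, H9-C4, H3-O8, H9-C9 and O3-H3 are about equally far along. The step has a synchronicity of 0.99 at the transition state. The blind forecast that the transition state would be central holds: this is a central transition state.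

I look at the frontier orbitals of the two partners. The gap from the HOMO of partner B to the LUMO of partner A at B3LYP-D3(BJ)/def2-SVP, 7.7 eV, is larger than the gap from the HOMO of partner A to the LUMO of partner B at B3LYP-D3(BJ)/def2-SVP, 6.3 eV.

Now the cost of the climb, the last question on my list. The level is ωB97M-V/def2-TZVP//B3LYP-D3(BJ)/def2-SVP in the gas phase and the energies are given in electronic energy, unless something else is named; a barrier is counted from the separated molecules. I split the saddle point into its two partners. The 49.4 kcal/mol of electronic energy to distort partner A, the 16.0 kcal/mol of electronic energy to distort partner B and the electronic interaction energy of -45.1 kcal/mol between them add up to the barrier of 20.3 kcal/mol in electronic energy above the separated molecules at B3LYP-D3(BJ)/def2-SVP in the gas phase. One more pass, now across the methods. Keeping the structures of the saddle point and of the minima on both sides as B3LYP-D3(BJ)/def2-SVP gave them, the barrier in electronic energy above the separated molecules in the gas phase is 20.3 kcal/mol at B3LYP-D3(BJ)/def2-SVP, 25.6 kcal/mol at B3LYP-D3(BJ)/def2-TZVP, 26.5 kcal/mol at M06-2X/6-31G(d), 23.8 kcal/mol at ωB97X-D/def2-SVP and 29.0 kcal/mol at ωB97M-V/def2-TZVP. The blind forecast of 37.0 kcal/mol for the barrier in electronic energy above the separated molecules at ωB97M-V/def2-TZVP//B3LYP-D3(BJ)/def2-SVP in the gas phase lies 8.0 kcal/mol over the calculated value.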